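The reaction is drawn as `C[N+:7](C)([CH2:4][CH3:1])[CH-:8][c:6]1ncco1>>[CH2:1]=[CH2:4].C[N:7](C)[CH2:8][c:6]1ncco1`. On the left, the ammonium nitrogen N7 carries a positive formal charge and four carbon substituents: two methyl groups, an ethyl group bound through its methylene carbon C4, and the ylide carbon C8. Directly bonded to N7, C8 carries a negative formal charge, one hydrogen and an oxazole ring, joined through C6, the ring carbon that stands between the ring nitrogen and the ring oxygen. C4 bears two hydrogens and is bonded to C1, the methyl end of the ethyl group, which bears three hydrogens, H1 among them. The step drawn here, read from left to right, is an alpha',beta elimination of a free ammonium ylide over five centres, the ylide carbon taking the beta hydrogen, giving an alkene and a tertiary amine. Two bonds break and one forms: H1-C1 breaks, H1-C8 forms and C4-N7 breaks. C1-C4 rises to a double bond, which gives ethene with two hydrogens on each of C1 and C4. In the amine, C8 is a neutral methylene carbon bearing the former H1 and one further hydrogen, bonded to both N7 and C6, and N7 is a neutral nitrogen with three carbon substituents. One level throughout, B3LYP-D3(BJ)/def2-SVP, geometries and harmonic frequencies included; 298.15 K, an ideal gas at 1 atm; in this class one molecule passes through the saddle point; each barrier is taken from the reactant at its lowest located minimum. A free energy of activation holds more than the electronic barrier: the changes in zero-point energy and thermal enthalpy, and the entropy change times minus the temperature. This step shows 16.6 kcal/mol as electronic barrier and 11.9 kcal/mol in free energy, hence a correction of -4.7 kcal/mol. One molecule keeps its translation and nearly all its rotation: the entropy term alone comes to -0.5 kcal/mol. 35 steps of the class are counted: their median correction is -2.9 kcal/mol, and four of five run from -4.2 kcal/mol to -1.5 kcal/mol; this step's correction lies under that range. Expect a further step's barrier in free energy to be its electronic barrier less 2.9 kcal/mol, with a margin of 1.4 kcal/mol, as in at least four of five counted steps of the class. For this step the median correction gives 13.7 kcal/mol, the computed barrier 11.9 kcal/mol: a gap of 1.8 kcal/mol, outside the margin. B3LYP-D3(BJ)/def2-SVP puts this step's electronic barrier too low: on the same geometries ωB97M-V/def2-TZVP gives 26.2 kcal/mol.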